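In `COC(=O)[c:5]1nc[cH:4][n:7][n:2]1.C[C:6]#[CH:3]>>COC(=O)[c:5]1nc[cH:4][cH:3][c:6]1C.[N:7]#[N:2]`, C5 of the triazine ring bears a methyl ester group and C4 bears a hydrogen, while the alkyne carbons C6 and C3, joined by a triple bond, bear a methyl group and a hydrogen. The ester group is attached to C5 through its carbonyl carbon. C5 is bonded to N2 and C4 to N7, and N2 and N7 are bonded to each other; on the other side of the ring, an unlabelled nitrogen on C5 and an unlabelled carbon on C4 complete the six-membered ring. That unlabelled carbon bears a hydrogen, and the ring holds three nitrogens and three carbons in all. The step drawn here, read from left to right, is a Diels-Alder reaction of a triazine or pyridazine with an alkyne in which dinitrogen leaves in the same kinetic step. From the saddle point the path followed at this level leads down to the aromatic ring and dinitrogen and passes the bicyclic adduct's geometry without stopping at a minimum. C5-C6 forms and C4-C3 forms, so the two alkyne carbons bridge C5 and C4. C5-N2 breaks and N7-C4 breaks, which frees N2 and N7 from the ring as one molecule, and N2-N7 becomes the triple bond of dinitrogen, `[N:7]#[N:2]`. The new ring of `COC(=O)[c:5]1nc[cH:4][cH:3][c:6]1C` has six members with one nitrogen, with C6 and C3 in the places of N2 and N7, and C6-C3, a triple bond in the alkyne, is a ring bond here. The ester group on C5 now has the methyl group on C6 as its neighbour, and C4 and C3 each bear a hydrogen. In this class two molecules meet at the saddle point; level, geometries and harmonic frequencies: B3LYP-D3(BJ)/def2-SVP; ideal gases, 298.15 K, 1 atm each; barriers count from the separated molecules. The Gibbs free energy of activation is the electronic barrier plus the changes in zero-point energy and thermal enthalpy, plus the entropy term, which is minus the temperature times the change in entropy. A correction of +13.8 kcal/mol leads from this step's barrier of 17.3 kcal/mol in electronic energy to 31.1 kcal/mol in free energy. The entropy term alone comes to +13.6 kcal/mol: at the saddle point two molecules move as one unit, and free motion has turned into vibration. Four in five of 40 counted steps of the class show a correction from +12.2 kcal/mol to +14.7 kcal/mol, median +13.8 kcal/mol; this step's correction lies inside that range. To estimate a further step of this class, add 13.8 kcal/mol to its electronic barrier and expect to be within 1.6 kcal/mol, as for at least four in five counted steps. 17.3 kcal/mol plus 13.8 kcal/mol makes 31.1 kcal/mol; computed: 31.1 kcal/mol; the gap, 0.0 kcal/mol, lies inside the margin.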